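Question: in the step drawn here, which bonds change between which named atoms, and what is new in the two products?

In the drawing `CN(C)C(=O)[C@H:9]([O:7][C:8](C)=[O:1])[CH3:3]>>C[C:8]([OH:1])=[O:7].CN(C)C(=O)[CH:9]=[CH2:3]`, a dimethylamide group and an ester oxygen sit on the same carbon, C9, and a methyl group, C3, sits next to them on that carbon. As drawn, from left to right, this step is an ester pyrolysis (syn elimination of an acid from a carboxylic or carbonic ester).

The reactant holds two carbonyl groups, one in the dimethylamide group and one in the acetyl part of the ester. C9 is its one stereocentre and carries a hydrogen, the dimethylamide group, the oxygen O7 and the carbon C3. O7 links C9 to C8. C8 carries a methyl group and the doubly bonded oxygen O1. C3 carries three hydrogens, and H3 is one of them.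

Two bonds break: H3-C3 at the methyl carbon, and C9-O7 between the ester oxygen and the carbon that bears the dimethylamide group. One bond forms: H3-O1, which joins that hydrogen to the oxygen drawn as doubly bonded in the reactant. Three further bonds change in order. C3-C9 rises to a double bond, O7-C8 rises to a double bond, and C8-O1 drops to a single bond. The six atoms H3, O1, C8, O7, C9 and C3 form a ring at the saddle point, and in that transition state the amide carbonyl group is s-cis to the forming C3-C9 double bond. The dimethylamide group and the methyl group on C8 take no part in these changes.

Two molecules result. Acetic acid is new by its H3-O1 bond: O1 is now its hydroxyl oxygen and O7 its carbonyl oxygen. The unsaturated amide is new by its C3-C9 double bond: C9 bears one hydrogen and the dimethylamide group and is no longer a stereocentre, and C3 is a methylene end.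

In this class one molecule passes through the saddle point; level, geometries and harmonic frequencies: B3LYP-D3(BJ)/def2-SVP; an ideal gas, 298.15 K, 1 atm; barriers count from the reactant at its lowest located minimum. Added here are the changes in zero-point energy and thermal enthalpy and the entropy term, which is minus the temperature times the change in entropy. A correction of -4.3 kcal/mol leads from 45.7 kcal/mol in electronic energy to 41.4 kcal/mol in free energy. Over 208 counted reactions of the class: a median of -4.8 kcal/mol, -5.8 kcal/mol to -3.8 kcal/mol for four in five; here it lies inside that range. What to try on a further reaction of the class: take off 4.8 kcal/mol, allow a margin of 1.0 kcal/mol; at least four cases in five stayed inside that. Here: 45.7 kcal/mol less 4.8 kcal/mol leaves 40.9 kcal/mol, against 41.4 kcal/mol computed: 0.5 kcal/mol apart, inside the margin.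

How often such an estimate holds was counted on some computed cases of the class; for further cases it may hold less often.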